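Bonds to make and break in `N#Cc1ccc(/[CH:5]=[CH:9]/[CH:10]=[CH:1]\[CH:6]=[CH:3]/[CH:7]=[CH2:2])cc1>>N#Cc1ccc([C@H:5]2[CH2:2]\[CH:7]=[CH:3]/[CH:6]=[CH:1]\[CH:10]=[CH:9]/2)cc1`: C2-C5 has to form, tying one chain end to the other, and no bond has to break outright. What changes otherwise is the bond order along the chain. C2-C7, C3-C6, C1-C10 and C9-C5 drop to single bonds. C7-C3, C6-C1 and C10-C9 rise to double bonds. Walking round the product gives C5, C2, C7, C3, C6, C1, C10, C9 and back to C5, a ring of eight carbons.

Now the neighbours. C2 is a methylene end with two hydrogens. C5 carries one hydrogen and the benzene ring, and the cyano group stands para on that ring. So the two ends of the new bond are different carbons.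

Open questions for myself. How far has C2-C5 come at the saddle point? Where does the saddle point lie between tetraene and ring? How do the chain bonds stand there, the ones headed for single and the ones headed for double? Does charge pile up on either end carbon as they approach? How high is the climb, and where does the step end?

Filing the class and a caveat before any numbers. As drawn, from left to right, this step is an 8 pi electrocyclic ring closure of an octatetraene. The overall barrier would be counted from the lowest conformer of the tetraene; the reactant end of the computed path is a coiled form of the chain that lies above that conformer, so a height counted from that end is smaller and is not the overall barrier of the reaction.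

Before the bonds, a note on terms: by bond order is meant the Wiberg bond order in the IAO basis, by charge the IAO charge, at B3LYP-D3(BJ)/def2-SVP. Start at the new bond. The optimised saddle point has C2-C5 measuring 2.26 Å at the transition state, to compare with C2-C5 measuring 1.55 Å at the product end of the path. Its bond order is the next thing to read: the structure carries a C2-C5 bond order of 0.33 at the transition state, and C2-C5 has made 30% of its change in bond order. Placing the structure on the path, the saddle point is early.

Along the chain, the bonds headed for single stand with a C2-C7 bond order of 1.49 at the transition state, a C3-C6 bond order of 1.44 and a C9-C5 bond order of 1.40. The bonds headed for double stand with a C7-C3 bond order of 1.38, a C6-C1 bond order of 1.40 and a C10-C9 bond order of 1.42.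

On the charge question, the calculation places -0.25 e on C2 at the reactant end of the path and -0.24 e on C2 at the transition state. At the other end of the forming bond it places -0.11 e on C5 at the reactant end of the path and -0.11 e on C5 at the transition state.

For the height, energies are given in free energy (low modes after Grimme, 1 M) at ωB97M-V/def2-TZVP//B3LYP-D3(BJ)/def2-SVP in the gas phase and a barrier is counted from the minimum at the reactant end of the path, unless something else is named. The calculation gives a barrier that comes to 6.7 kcal/mol above the minimum at the reactant end of the path, in free energy (low modes after Grimme, 1 M) at ωB97M-V/def2-TZVP//B3LYP-D3(BJ)/def2-SVP in the gas phase. One check in a continuum solvent: going from the gas phase to the SMD (solvation model based on density) continuum model of acetonitrile at B3LYP-D3(BJ)/def2-SVP, in electronic energy, raises the barrier, counted from the reactant at its lowest located minimum, by 1.2 kcal/mol. The step ends with a reaction energy that comes to -18.5 kcal/mol between the minima at the two ends of the path, in free energy (low modes after Grimme, 1 M) at ωB97M-V/def2-TZVP//B3LYP-D3(BJ)/def2-SVP in the gas phase.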